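Note to self on one elimination, so I can rerun it in my head later. The forecaster had the structures, the bonds that change, the level and the medium, and it had no number from the calculation. What it looked at is this: `CC(C)[S@@:1](=[O:6])[S:9][CH2:4]c1cccc(F)c1>>CC(C)[S:1][OH:6].Fc1cccc([CH:4]=[S:9])c1`.

The step drawn here, read from left to right, is a syn elimination of a thiosulfinate over five centres, giving a thiocarbonyl compound and a sulfenic acid.

Reading the drawing: S1 carries the isopropyl group and O6, and it is joined to S9. S9 is joined to C4, and C4 carries H4 and the fluorinated ring. H4 has to leave C4 and land on O6, so H4-O6 forms and H4-C4 breaks, while S9-S1 breaks as well. On the drawn structures C4-S9 rises to a double bond and S1-O6 drops to a single bond. The atoms in play are O6, S1, S9, C4 and H4, and the two products are the sulfenic acid on the isopropyl side and the thiocarbonyl compound on the aryl side.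

The forecaster reasoned that the step should cost less than a plain sulfoxide elimination. The forecaster argued that the breaking sulfur-sulfur bond was much weaker than a carbon-sulfur bond. The forecaster thought that the long S9-S1 distance would ease the ring and let O6 reach H4. The forecaster reasoned that the benzylic position of H4 should help too, because the character developing at C4 would spread into the aryl ring. The forecaster assumed that the thiocarbonyl product would be a poor pi system, and that this would push the other way. The forecaster guessed a figure for the barrier and one length each for H4-C4 and H4-O6, and it expected a central transition state.

Now the calculation, beginning with the saddle point itself. The optimised structure has a single imaginary frequency of 1336i cm-1. Of the stretching of the three forming and breaking bonds in the imaginary mode, H4-C4 makes up 52%, and of the stretching of the three forming and breaking bonds in the imaginary mode, H4-O6 makes up 48%. Of the stretching of the three forming and breaking bonds in the imaginary mode, S9-S1 makes up 0%.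

Next, the distances, beginning with the bond the hydrogen leaves. The path has H4-C4 at 1.10 Å at the reactant end of the path and H4-C4 at 1.37 Å at the transition state. The forecast of 1.40 Å for H4-C4 is 0.03 Å longer than the calculated value and counts as a hit. Now the bond the hydrogen goes to. On this side the structures have H4-O6 at 0.98 Å at the product end of the path and H4-O6 at 1.23 Å at the transition state. The forecast of 1.22 Å for H4-O6 is 0.01 Å shorter than the calculated value and counts as a hit. Then comes the sulfur-sulfur bond, with S9-S1 at 2.24 Å at the reactant end of the path and S9-S1 at 2.55 Å at the transition state. The ring of five reacting atoms has an angle H4-C4-S9-S1 of 2° at the transition state.

Terms for what comes next: by bond order is meant the Wiberg bond order in the IAO basis, by charge the IAO charge, at B3LYP-D3(BJ)/def2-SVP. On S1 the path shows a charge of 0.92 e on S1 at the reactant end of the path and a charge of 0.68 e on S1 at the transition state. On O6 it shows a charge of -0.80 e on O6 at the reactant end of the path and a charge of -0.64 e on O6 at the transition state. The migrating atom has a charge of 0.17 e on H4 at the reactant end of the path and a charge of 0.25 e on H4 at the transition state.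

Now the bonds themselves. The three drawn as forming or breaking stand at a bond order of 0.45 for H4-O6, a bond order of 0.43 for H4-C4 and a bond order of 0.45 for S9-S1. The other two on the move have a bond order of 1.31 for C4-S9 and a bond order of 1.11 for S1-O6. H4-O6 has covered 53% of the way to its product bond order, and H4-C4 has covered 56% of the way to its product bond order. S9-S1 has covered 46% of the way to its product bond order. The three forming and breaking bonds have made 52% of their change in bond order on average. On where the saddle point sits along the path, the blind forecast that the transition state would be central holds: the transition state is central. For the hydrogen transfer in detail, at the transition state, H4-C4 and H4-O6 are about equally far along, and along the path H4-C4 and H4-O6 change together. The step has a synchronicity of 0.95 at the transition state, and along the path the bonds change in one stage.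

Last comes the height. Energies are given in electronic energy at ωB97X-D/def2-TZVP//B3LYP-D3(BJ)/def2-SVP in the gas phase and a barrier is counted from the minimum at the reactant end of the path, unless something else is named. The step carries a reaction energy that comes to 16.5 kcal/mol between the minima at the two ends of the path, in electronic energy at ωB97X-D/def2-TZVP//B3LYP-D3(BJ)/def2-SVP in the gas phase. The climb comes out as a barrier of 24.6 kcal/mol above the minimum at the reactant end of the path, in electronic energy at ωB97X-D/def2-TZVP//B3LYP-D3(BJ)/def2-SVP in the gas phase. The blind forecast of 30.0 kcal/mol for the barrier in electronic energy above the minimum at the reactant end of the path at ωB97X-D/def2-TZVP//B3LYP-D3(BJ)/def2-SVP in the gas phase lies 5.4 kcal/mol over the calculated value.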